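What could the forecaster see? It saw the drawn structures and the bonds that change, and it saw no number of the calculation: no energy, no length, no charge. The reaction as drawn is `COC(=O)[C:6]1=[CH:1]C[CH:4]=[CH:3]1.c1coc([CH:7]=[O:5])n1>>COC(=O)[C:6]1=[CH:3][C@@H:4]2C[C@H:1]1[C@H:7](c1ncco1)[O:5]2`. The step drawn here, read from left to right, is a hetero-Diels-Alder reaction of a diene with a heterodienophile. Partner A is `COC(=O)[C:6]1=[CH:1]C[CH:4]=[CH:3]1`, which bears C1, C3, C4 and C6, and partner B is `[O:5]=[CH:7]c1ncco1`, which bears O5 and C7.

What can be read off the drawing? A methylene group links C1 and C4 in a five-membered ring, C6 carries the ester group, and C7 is the aldehyde carbon on the oxazole ring. Two bonds must form: C1-C7 and C4-O5. C6-C3 rises to a double bond. C1-C6 drops to a single bond, as do C3-C4 and C7-O5.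

From there the forecaster had to reason. It thought that the aldehyde carbonyl group would be a polarised, electron-poor partner for the diene. The oxazole ring on C7 was thought to draw further electron density from it. The forecaster argued that the ester group on C6 would slightly dampen the pairing. It judged that the ring diene would be intrinsically reactive and preorganised. The forecaster inferred its barrier from these effects.

For the geometry it reasoned that the polarised carbonyl group would make C7 the electrophilic end. C1 was mistakenly thought to be the more nucleophilic terminus once the diene polarised, though the ester group on C6 makes C1 the more electrophilic one. The forecaster concluded that C1-C7 would be the closer of the two contacts at the transition state. C4-O5 was expected to stand noticeably longer because the oxygen would form a shorter, stiffer bond. The forecaster concluded that the transition state would be central, partway between reactant and product.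

Now each of these has to be tested. How many stages does the path have? Along the path the bonds change in one stage. The saddle point carries a single imaginary frequency of 551i cm-1, and there the reacting atoms form a ring of six atoms, on the endo path.

How long are the forming bonds at that point? The optimised structure has a C1-C7 distance of 2.00 Å at the transition state; the forecast of 2.05 Å for C1-C7 was 0.05 Å too long, which counts as a hit. The oxygen contact shows a C4-O5 distance of 2.00 Å, and the forecast of 2.30 Å for C4-O5 was 0.30 Å too long. For scale, the bicyclic product has a C1-C7 distance of 1.57 Å at the product end of the path and a C4-O5 distance of 1.46 Å.

A distance alone does not tell how much bonding exists, so bond orders are needed. Charges are IAO charges and bond orders are Wiberg bond orders in the IAO basis, at B3LYP-D3(BJ)/def2-SVP. The calculation finds a bond order of 0.48 for C1-C7 at the transition state and a bond order of 0.38 for C4-O5. The diene skeleton carries a bond order of 1.43 for C6-C3, a bond order of 1.29 for C1-C6 and a bond order of 1.37 for C3-C4. The carbonyl group has a bond order of 1.37 for C7-O5.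

How far has each forming bond come? C1-C7 has covered 52% of the way to its product bond order, and C4-O5 has covered 42% of the way to its product bond order. On average the two forming bonds stand at 47% of their change in bond order, with a synchronicity of 0.90 at the transition state. On the position of the saddle point, the blind forecast that the transition state would be central holds: the transition state is central.

Which orbital pairing is the closer one, and where does charge go? The gap from the HOMO of partner B to the LUMO of partner A at B3LYP-D3(BJ)/def2-SVP, 6.1 eV, is larger than the gap from the HOMO of partner A to the LUMO of partner B at B3LYP-D3(BJ)/def2-SVP, 4.1 eV. Partner A has given up 0.27 e of charge at the transition state, and partner B has taken up 0.27 e of charge at the transition state.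

That leaves the energy, and its convention must be fixed first: what follows is electronic energy at B3LYP-D3(BJ)/def2-TZVP on geometries from B3LYP-D3(BJ)/def2-SVP in the gas phase, with each barrier counted from the separated molecules, wherever nothing else is named. What does it cost to bend the partners, and what do they regain from each other? The 23.5 kcal/mol of electronic energy to distort partner A, the 14.5 kcal/mol of electronic energy to distort partner B and the electronic interaction energy of -25.1 kcal/mol between them add up to the barrier of 12.9 kcal/mol in electronic energy above the separated molecules at B3LYP-D3(BJ)/def2-SVP in the gas phase. The electronic distortion energy of partner B at B3LYP-D3(BJ)/def2-SVP in the gas phase, 14.5 kcal/mol, is smaller than that of partner A, 23.5 kcal/mol.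

Where does the whole step end? The calculation places it at a -4.0 kcal/mol reaction energy in electronic energy between the separate, relaxed molecules of the two sides at B3LYP-D3(BJ)/def2-TZVP//B3LYP-D3(BJ)/def2-SVP in the gas phase.

One question remains: how high is the climb? The answer is a barrier of 17.7 kcal/mol in electronic energy above the separated molecules at B3LYP-D3(BJ)/def2-TZVP//B3LYP-D3(BJ)/def2-SVP in the gas phase. The blind forecast of 18.5 kcal/mol for the barrier in electronic energy above the separated molecules at B3LYP-D3(BJ)/def2-TZVP//B3LYP-D3(BJ)/def2-SVP in the gas phase was 0.8 kcal/mol too high, which counts as a hit. With the geometries unchanged, a better level, ωB97M-V/def2-TZVP, gives this step a reaction energy of -14.1 kcal/mol.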